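A: For the ring-forming step below, how much does the barrier depend on what surrounds the two molecules when it is worked out?

B: Let us begin with the drawing, `COC(=O)[N-:2][N+:4](C)=[CH2:9].NC(=O)[CH:6]=[CH2:1]>>COC(=O)[N:2]1[N:4](C)[CH2:9][C@H:6](C(N)=O)[CH2:1]1`, and with the groups on and next to the reacting atoms. In the left-hand molecule, N2 carries a formal negative charge and bears a methoxycarbonyl group, so a carbonyl carbon stands directly next to it. N2 is bonded to N4, which carries a formal positive charge. N4 bears a methyl group and is joined by a double bond to C9, a methylene end with only two hydrogens on it. That gives a chain of three atoms, N2, N4 and C9, with a formal charge on each nitrogen. The other molecule has a carbon-carbon double bond between C6 and C1. C1 is a bare methylene end, and C6 holds one hydrogen and a primary amide group, whose carbonyl carbon is its neighbour.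

Now follow the labels across the arrow. The two ends of the chain, N2 and C9, each take a new partner from that double bond. N2-C1 forms and C9-C6 forms, so two bonds form and the two molecules become one. The product holds a five-membered ring of two nitrogens and three carbons. C9-N4 drops to a single bond, and C6-C1 drops to a single bond. The bond between the two nitrogens stays in place, and so do the methoxycarbonyl group on N2, the methyl group on N4 and the amide group on C6. No formal charge remains on any ring atom as drawn. C6 has become a stereocentre with four different neighbours: a hydrogen, the amide group, C9 and C1. Walking round the ring from N2, the atoms come in the order N4, C9, C6, C1, and back to N2.

No structure was relaxed in a solvent: each number there rests on single points at the gas-phase geometries and is set against the gas phase; energies are electronic, at B3LYP-D3(BJ)/def2-SVP, the barrier counted from the complex of the two partners; 0.5 kcal/mol or less counts as about the same. The saddle point of this step has the shape called endo, with the amide carbonyl group s-cis to the C6-C1 double bond. The calculation gives a barrier of 3.8 kcal/mol in the gas phase. With the conductor-like model, acetonitrile raises the barrier by 1.7 kcal/mol; toluene raises it by 0.9 kcal/mol. With SMD, acetonitrile raises the barrier by 1.6 kcal/mol; toluene raises it by 0.6 kcal/mol. For each solvent the two continuum models, the conductor-like one and SMD, give barriers within 0.5 kcal/mol of each other. The charges are IAO charges. The labelled atoms are N2, N4 and C9 of the one reactant and C6 and C1 of the other: N2-C1 and C9-C6 form at them, and C9-N4 and C6-C1 each drop to a single bond. Signs aside, the labelled atoms bear 0.17 e less charge at the transition state than at the reactant end of the path. In every 100 steps computed alike whose labelled atoms bear over 0.10 e less charge, signs aside, at the transition state, acetonitrile in the conductor-like model lowers the barrier in 31, raises it in 33 and leaves it about the same in 36: this step belongs to the 33 with the higher barrier; in SMD acetonitrile raises this step's barrier.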